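`C[C:5](=[O:9])[CH2:7][B:8](c1ccoc1)c1ccoc1`

You have three neighbours on C5 as drawn: a methyl group, the carbonyl oxygen O9 and the methylene carbon C7. Next door, C7 carries two hydrogens and the boron atom B8, and B8 carries two furan rings besides C7. Written out with labels on the reacting atoms, the step is `C[C:5](=[O:9])[CH2:7][B:8](c1ccoc1)c1ccoc1>>C[C:5]([O:9][B:8](c1ccoc1)c1ccoc1)=[CH2:7]`. The step drawn here, read from left to right, is a 1,3-shift of boron from carbon to oxygen in an alpha-boryl ketone.

What is the molecule on the left? It is a methyl ketone with a boryl group on its alpha carbon, C7. Count the neighbours of B8: C7 and one ring carbon from each furan, three in all. The drawing carries no formal charge on any atom. Each furan is a five-membered ring of four carbons and one oxygen, joined through a ring carbon that has no bond to the ring oxygen.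

What happens at boron? B8-C7 breaks and B8-O9 forms, which leaves B8 with O9 and the two furan groups: three neighbours again. And what happens along the carbon chain? C7-C5 rises to a double bond, and C5-O9 drops to a single bond. Hydrogens stay where they are: C7 keeps its two, and the methyl group keeps its three. The product, `[CH2:7]=[C:5](C)[O:9][B:8](c1ccoc1)c1ccoc1`, is a boron enolate: O9 now links C5 to B8, C7 is a methylene end, and C5 bears the methyl group, O9 and C7.

Barriers from the reactant at its lowest located minimum, in electronic energy, in the gas phase, on geometries optimised at B3LYP-D3(BJ)/def2-SVP. -2.9 kcal/mol: by so much this step's barrier moves from B3LYP-D3(BJ)/def2-SVP, 16.9 kcal/mol, to ωB97M-V/def2-TZVP, 14.0 kcal/mol. Its class, 59 steps computed alike, has a median of -1.8 kcal/mol for that change, with eight of ten from -2.7 kcal/mol to -0.8 kcal/mol: this step lies under the lower end of that span. For a next step of this class computed alike: add the class's median to the barrier at B3LYP-D3(BJ)/def2-SVP and allow for 1.0 kcal/mol: in eight of ten or more of these steps the sum lay that near the barrier at ωB97M-V/def2-TZVP. On this step itself 16.9 kcal/mol with the median added gives 15.1 kcal/mol, 1.1 kcal/mol from the 14.0 kcal/mol at ωB97M-V/def2-TZVP: outside that allowance; with nothing added the two barriers lie 2.9 kcal/mol apart; this step is one of the 59 steps counted.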